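Notes for later, starting at the reactant end, with every bond still as drawn. The step: `C[CH:7]=[N+:3]=[N-:9].COC(OC)/[CH:2]=[CH:5]/C>>COC(OC)[CH:2]1[C@H:7](C)[N:3]=[N:9][C@H:5]1C`. As drawn, from left to right, this step is a 1,3-dipolar cycloaddition of a diazo compound to an alkene.

Left side, one partner at a time. In the diazo compound, C7 carries a methyl group and one hydrogen and is double-bonded to N3. N3 is the middle nitrogen, with the formal plus charge, and it is double-bonded in turn to the terminal N9, which has the formal minus charge. So the chain runs C7, N3, N9, and its two ends are C7 and N9. In the alkene, C2 and C5 share the double bond. C2 carries one hydrogen and a carbon with two methoxy groups on it, C5 carries one hydrogen and a methyl group, and the drawing puts these two groups trans across the double bond.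

The right side holds a five-membered ring with a nitrogen-nitrogen double bond in it. Going round it, one meets C2, C7, N3, N9, C5 and then C2 again. The methyl groups stay on C7 and C5, and the carbon with the two methoxy groups stays on C2.

Two bonds form, C7-C2 and N9-C5. Each joins one end of the chain to one carbon of the alkene. C7-N3 drops to a single bond, and C2-C5 drops to a single bond.

Two conventions for everything below. What follows is electronic energy at B3LYP-D3(BJ)/def2-SVP in the gas phase, with each barrier counted from the complex of the two partners, wherever nothing else is named. Bond orders are Wiberg bond orders in the IAO basis.

Look at the pairs C7, C2 and N9, C5. At 2% of the stretch of the path in which the bonds change, the electronic energy at B3LYP-D3(BJ)/def2-SVP in the gas phase is 7.4 kcal/mol above the complex of the two partners, with C7-C2 at 2.75 Å (bond order 0.05), N9-C5 at 2.63 Å (0.05).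

Where does the transition state lie? The transition state lies at 42% of the stretch of the path in which the bonds change.

How high is the climb to that saddle point? The calculation puts it at a barrier of 16.5 kcal/mol in electronic energy above the complex of the two partners at B3LYP-D3(BJ)/def2-SVP in the gas phase. Beside that stands a barrier of 18.4 kcal/mol in electronic energy above the complex of the two partners at ωB97M-V/def2-TZVP//B3LYP-D3(BJ)/def2-SVP in the gas phase.

How far have the two forming bonds come at the saddle point? At the transition state the two forming bonds stand, on average, at 33% of their change in bond order; under 40% counts as early and over 60% as late, so it is early; the per cent of the stretch measures something else, the place on the way. The path has a single stage.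

Back to C7-C2 and N9-C5, on the far side of the transition state. At 96% of the stretch of the path in which the bonds change, the electronic energy at B3LYP-D3(BJ)/def2-SVP in the gas phase is 18.9 kcal/mol below the complex of the two partners, with C7-C2 at 1.68 Å (bond order 0.92), N9-C5 at 1.65 Å (0.88). The path goes on beyond the point at 96% of that stretch: the energy there is still 9.7 kcal/mol above the minimum at the product end of the path. The step has a reaction energy of -28.6 kcal/mol in electronic energy between the minima at the two ends of the path at B3LYP-D3(BJ)/def2-SVP in the gas phase. B3LYP-D3(BJ)/def2-SVP puts this step's reaction energy too high: on the same geometries ωB97M-V/def2-TZVP gives -36.6 kcal/mol.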